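`COC(=O)[C:6]1=[C:9](COC(C)=O)[O:3][C:7](=[O:1])[C:10]1=[O:5]`

Start with what you can read off the drawing. You have a five-membered ring made of C6, C9, O3, C7 and C10. C7 carries the carbonyl oxygen O1 and C10 carries the carbonyl oxygen O5, so two carbonyl carbons sit side by side in the ring. O3 links C7 to C9. An ester group sits on C6, an acetoxymethyl group sits on C9, and C6 and C9 share the ring double bond. Here is the step as drawn: `COC(=O)[C:6]1=[C:9](COC(C)=O)[O:3][C:7](=[O:1])[C:10]1=[O:5]>>COC(=O)[C:6]([C:9](COC(C)=O)=[O:3])=[C:10]=[O:5].[C-:7]#[O+:1]`. The step drawn here, read from left to right, is a loss of carbon monoxide from a furan-2,3-dione to an alpha-oxoketene.

Which bonds must go? O3-C7 and C7-C10 both break, and C7 leaves with O1. In the drawn product O3-C9 rises to a double bond, C10-C6 rises to a double bond, C7-O1 rises to a triple bond, and C6-C9 drops to a single bond.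

What would you expect from these structures alone? The forecaster reasoned that C7-C10 would be the weaker bond and would stretch well before O3-C7 gave way. It argued that O3-C7 would let go only once the carbon-carbon bond was largely gone, so the path should show two stages. The forecaster reasoned that losing two single bonds for one new pi bond and a strong triple bond would leave the energy change close to neutral or slightly uphill. It concluded that the transition state would lie late, with the ring already opened considerably. The forecaster reasoned that diones of this kind would fragment on moderate heating, and it guessed the barrier from that.

Now follow the path. What follows is electronic energy at B3LYP-D3(BJ)/def2-SVP in the gas phase wherever nothing else is named, with each barrier counted from the minimum at the reactant end of the path. By bond order is meant the Wiberg bond order in the IAO basis.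

Where does the transition state lie? The transition state lies at 48% of the stretch of the path in which the bonds change. Keep your eye on the two bonds at C7, O3-C7 and C7-C10: 48% into the stretch of the path in which the bonds change, the electronic energy at B3LYP-D3(BJ)/def2-SVP in the gas phase stands at 25.1 kcal/mol above the minimum at the reactant end of the path; O3-C7 is 2.09 Å long (bond order 0.23), C7-C10 is 2.11 Å long (0.34).

How high is that climb? The calculation gives a barrier of 25.1 kcal/mol in electronic energy above the minimum at the reactant end of the path at B3LYP-D3(BJ)/def2-SVP in the gas phase. Right beside it stands a barrier of 25.0 kcal/mol in electronic energy above the minimum at the reactant end of the path at ωB97M-V/def2-TZVP//B3LYP-D3(BJ)/def2-SVP in the gas phase. The blind forecast of 29.0 kcal/mol for the barrier in electronic energy above the minimum at the reactant end of the path at B3LYP-D3(BJ)/def2-SVP in the gas phase came out 3.9 kcal/mol too high.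

How far have the bond changes come at the saddle? The blind forecast that the transition state would be late holds: judged by how far the bond changes have come, the transition state is late.

Do the two bonds at C7 change together or one after the other? The forecast that C7-C10 would change before O3-C7 along the path does not hold: along the path C7-C10 lags behind O3-C7. O3-C7 reaches half of its change at 25% of the stretch of the path in which the bonds change, and C7-C10 reaches half of its change at 41% of that stretch.

Now the shape of the path. The blind forecast that the path would run in two stages does not hold: the path runs in one stage.

Return to O3-C7 and C7-C10 once more: 75% into the stretch of the path in which the bonds change, the electronic energy at B3LYP-D3(BJ)/def2-SVP in the gas phase stands at 22.9 kcal/mol above the minimum at the reactant end of the path; O3-C7 is 2.32 Å long (bond order 0.11), C7-C10 is 2.46 Å long (0.12). The point at 75% of that stretch is not the path's end: its energy stands 10.0 kcal/mol above the minimum at the product end of the path. The calculation gives a reaction energy of 12.9 kcal/mol in electronic energy between the minima at the two ends of the path at B3LYP-D3(BJ)/def2-SVP in the gas phase.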